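The 4-pyridyl member: `O=[C:6]1[CH2:5][C@H:4](c2ccncc2)[O:8]1>>O=[C:6]=[O:8].c1cc([CH:4]=[CH2:5])ccn1`

The 3-chlorophenyl member: `O=[C:6]1[CH2:5][C@@H:4](c2cccc(Cl)c2)[O:8]1>>O=[C:6]=[O:8].Clc1cccc([CH:4]=[CH2:5])c1`

Each of the two reactions drawn here, read from left to right, is a loss of carbon dioxide from a beta-lactone ([2+2] cycloreversion to an alkene).

Both reactions start from the same four-membered ring, which holds C4, C5, C6 and O8. C6 is the carbonyl carbon of the lactone and is bonded to C5 and to the ring oxygen O8. C5 is a methylene carbon. C4 joins C5 to O8 and carries one hydrogen and one aromatic ring. Two ring bonds break in each reaction, C5-C6 and C4-O8, and no bond forms between atoms that were apart. Of the two remaining ring bonds, C5-C4 rises to a double bond, and O8-C6 rises to a double bond. The one group that is changed is the aromatic ring on C4, so it sits directly on a reacting atom, one that loses a bond. In the 4-pyridyl member this group is a pyridine ring attached through the carbon opposite its nitrogen. In the 3-chlorophenyl member it is a benzene ring with a chlorine atom meta to the attachment carbon. Each reaction gives carbon dioxide, made up of C6, O8 and the carbonyl oxygen, and an alkene whose double bond joins C4 and C5, with the aromatic ring still on C4.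

Two barriers that lie 1.0 kcal/mol or less apart count as too close to call; the barriers are given in electronic energy, all of them at B3LYP-D3(BJ)/def2-SVP; a barrier means, for both members, the height above the reactant at its lowest located minimum; one set of geometries, from the gas phase, serves both media. The 4-pyridyl member's barrier stands at 35.2 kcal/mol and the 3-chlorophenyl member's at 33.1 kcal/mol in the gas phase; the gap is 2.1 kcal/mol, and the lower barrier is the 3-chlorophenyl member's. In a conductor-like polarizable continuum model of acetonitrile one finds a barrier of 31.4 kcal/mol for the 4-pyridyl member and of 27.5 kcal/mol for the 3-chlorophenyl member: the two lie 3.9 kcal/mol apart, and the 3-chlorophenyl member has the lower barrier. Between the gas phase and the conductor-like model of acetonitrile the two barriers move by -3.8 kcal/mol (the 4-pyridyl member) and -5.6 kcal/mol (the 3-chlorophenyl member); with its sign, as the 3-chlorophenyl member's barrier less the 4-pyridyl member's, the gap reads -2.1 kcal/mol and then -3.9 kcal/mol: a move of 1.8 kcal/mol. Across 196 counted pairs of 106 reactions in this class, barriers move by 4.3 kcal/mol in the median, gaps by 1.4 kcal/mol, each taken without its sign; in eight of ten pairs the gap moves by 3.1 kcal/mol at most; 151 of the pairs have a gap that is called in the gas phase: in the conductor-like model of acetonitrile the order is kept in 140 of these, turned round in none and too close to call in 11; this pair is one of those counted. With a further pair of the class in view, the gap in the conductor-like model of acetonitrile is usually found within 3.1 kcal/mol of the gap in the gas phase; the barriers themselves move at least twice as far: 4.3 kcal/mol in the median against 1.4 kcal/mol; these numbers leave aside how near the continuum model comes to the truth. Here the gap moves by 1.8 kcal/mol, which is within the allowance of 3.1 kcal/mol; the order of the two holds, with the 3-chlorophenyl member the lower in the gas phase as in the conductor-like model of acetonitrile.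

How often such an estimate holds was counted on some computed cases of the class; for further cases it may hold less often.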